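How high is the barrier for `[CH:1]#[N+:4][NH-:2].C/[CH:9]=[CH:7]\OC(F)(F)F>>C[C@@H:9]1[CH:1]=[N:4][NH:2][C@@H:7]1OC(F)(F)F`, and what does its transition state look like?

The forecaster pictured a linear dipole with ends C1 and N2 adding across the double bond between C7 and C9 to close a five-membered ring. As drawn, from left to right, this step is a 1,3-dipolar cycloaddition of a nitrile imine to an alkene. Partner A is `[CH:1]#[N+:4][NH-:2]`, which bears C1, N2 and N4, and partner B is `C/[CH:9]=[CH:7]\OC(F)(F)F`, which bears C7 and C9.

Let us read the structures slowly. Partner A has C1 at one end, N2 at the other and N4 in the middle. In partner B, C7 carries the trifluoromethoxy group and C9 carries the methyl group. Two bonds must form, C1-C9 and N2-C7, and the product has a ring of five atoms: C1, N4, N2, C7 and C9.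

Now follow the reasoning from those structures. The forecaster reasoned that the oxygen lone pair of the group on C7 should push electron density onto C9. It thought that the fluorines would damp this donation without reversing it. It judged that the methyl group should add a little further electron release. The forecaster argued that C1 would be the more electrophilic and more strongly bonding end of the dipole. So one would expect the C1-C9 distance at the transition state to be distinctly shorter than the N2-C7 distance.

The height of the barrier came next. The forecaster reasoned that a reactive dipole and a reasonably electron-rich alkene should help, and that the cis methyl group and the mild pull of the trifluoromethoxy group should add a little cost. The forecaster expected both forming bonds to be still long relative to their final single-bond lengths and the dipole to be still nearly linear, and it concluded that the transition state would be early.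

Now we can turn to the calculation and take one item at a time. Unless the sentence names something else, read every energy as electronic energy at B3LYP-D3(BJ)/def2-TZVP on geometries from B3LYP-D3(BJ)/def2-SVP in the gas phase and every barrier as measured from the separated molecules. The calculation gives a barrier of 8.3 kcal/mol at B3LYP-D3(BJ)/def2-TZVP//B3LYP-D3(BJ)/def2-SVP in the gas phase, in electronic energy, above the separated molecules. The blind forecast of 11.0 kcal/mol for the barrier in electronic energy above the separated molecules at B3LYP-D3(BJ)/def2-TZVP//B3LYP-D3(BJ)/def2-SVP in the gas phase came out 2.7 kcal/mol too high. For the full step, the computed result is a reaction energy of -60.5 kcal/mol at B3LYP-D3(BJ)/def2-TZVP//B3LYP-D3(BJ)/def2-SVP in the gas phase, in electronic energy, between the separate, relaxed molecules of the two sides.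

What do the orbitals of the two partners look like? Partner A shows the HOMO of partner A at -6.5 eV at B3LYP-D3(BJ)/def2-SVP and the LUMO of partner A at -0.7 eV at B3LYP-D3(BJ)/def2-SVP. Partner B shows the HOMO of partner B at -7.0 eV at B3LYP-D3(BJ)/def2-SVP and the LUMO of partner B at 0.2 eV at B3LYP-D3(BJ)/def2-SVP. Set side by side, the gap from the HOMO of partner A to the LUMO of partner B at B3LYP-D3(BJ)/def2-SVP, 6.7 eV, is larger than the gap from the HOMO of partner B to the LUMO of partner A at B3LYP-D3(BJ)/def2-SVP, 6.3 eV.

Next, look at the geometry of the two new bonds. The path ends with C1-C9 at 1.52 Å at the product end of the path, and the optimised saddle point has C1-C9 at 2.25 Å at the transition state. The forecast of 2.20 Å for C1-C9 came out 0.05 Å too short, which counts as a hit. The other new bond ends with N2-C7 at 1.43 Å at the product end of the path, and the computed structure has N2-C7 at 2.48 Å at the transition state. The forecast of 2.45 Å for N2-C7 came out 0.03 Å too short, which counts as a hit.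

How is charge shared out, and how far have the bonds come? Bond orders are Wiberg bond orders in the IAO basis and charges are IAO charges, at B3LYP-D3(BJ)/def2-SVP. At the saddle point, the calculation assigns a net charge of 0.00 e on partner A at the transition state and a net charge of 0.00 e on partner B at the transition state. The path has a single stage. The computed structure has C1-C9 with a bond order of 0.28 at the transition state and N2-C7 with a bond order of 0.21. Among the bonds already present, it has C1-N4 with a bond order of 2.11, C9-C7 with a bond order of 1.61 and N4-N2 with a bond order of 1.48. Measured as progress, C1-C9 has covered 28% of the way to its product bond order, and N2-C7 has covered 20% of the way to its product bond order. On average the two forming bonds stand at 24% of their change in bond order. On the overall look of the saddle point: the blind forecast that the transition state would be early holds: the saddle point is early. This step's reaction energy is better taken from ωB97M-V/def2-TZVP, which on the same geometries gives -72.4 kcal/mol.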